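`C[C:2](C(N)=O)=[O:8].C[CH2:3][CH2:9][NH2:5]`

Notes for later: the ring to keep in mind is the six reacting atoms at the saddle point, running C2, O8, H5, N5, C9, C3 and back to C2, and the step it belongs to is drawn as `C[C:2](C(N)=O)=[O:8].C[CH2:3][CH2:9][NH2:5]>>[NH:5]=[CH2:9].C[C:2](C(N)=O)([OH:8])[CH2:3]C`. A carbon-carbon bond forms, a hydrogen-oxygen bond forms, a carbon-carbon bond breaks, a hydrogen-nitrogen bond breaks, a carbon-nitrogen single bond becomes a double bond and a carbon-oxygen double bond becomes a single bond: this pattern the step shares with the other members of its class, steps that start from two molecules, all from a public data set, all recomputed at one level. In the steps of one class the same bonds change and the same ones share an atom; the members have at most 10 non-hydrogen atoms.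

Start with the two molecules. `C[C:2](=[O:8])C(N)=O` is a ketone and an amide side by side: C2 is the ketone carbon, double-bonded to O8, and it carries a methyl group and the carbon of a primary amide group, with no hydrogen of its own. `C[CH2:3][CH2:9][NH2:5]` is propylamine, a straight chain of three carbons ending in an amino group. Its nitrogen N5 bears two hydrogens, one of them H5, and is bonded to the methylene carbon C9. C9 is bonded in turn to C3, another methylene carbon, and C3 carries the chain's methyl group and two hydrogens.

Now the labels on the changes. C3-C2 forms, joining the amine's chain carbon to the ketone carbon. O8-H5 forms, with H5 taken off nitrogen as N5-H5 breaks. C9-C3 breaks, cutting the amine chain between its two methylene carbons. C9-N5 rises to a double bond and C2-O8 drops to a single bond.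

The amine's end becomes `[CH2:9]=[NH:5]`, where C9 has its two hydrogens and N5 has one. The other product is `C[CH2:3][C:2](C)([OH:8])C(N)=O`, and what is new in it sits at C2: a tertiary alcohol carbon bearing a hydroxyl group and an ethyl group, the ethyl attached through C3.

The two barriers are taken from the separated molecules; one level serves throughout, B3LYP-D3(BJ)/def2-SVP, for geometries and harmonic frequencies too; free energies are for ideal gases at 1 atm each, 298.15 K; in this class two molecules meet at the saddle point. A free energy of activation holds more than the electronic barrier: the changes in zero-point energy and thermal enthalpy, and the entropy change times minus the temperature. This step's barrier is 65.6 kcal/mol in electronic energy and 77.2 kcal/mol in free energy: a correction of +11.6 kcal/mol. +13.4 kcal/mol is the entropy term by itself: where two molecules moved and turned freely, one unit does so at the saddle point, and the rest has become vibration. 92 steps counted for the class: a median correction of +11.3 kcal/mol, four in five between +9.6 kcal/mol and +12.6 kcal/mol; this step's correction lies inside that range. A margin of 1.7 kcal/mol around the electronic barrier plus 11.3 kcal/mol took in at least four in five of these steps: keep it for a further step. The rule's answer for this step is 76.9 kcal/mol, the calculated barrier 77.2 kcal/mol; they part by 0.3 kcal/mol: inside the margin. This step's electronic barrier is better taken from ωB97M-V/def2-TZVP, which on the same geometries gives 74.9 kcal/mol.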